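`CC(=O)c1ccc([C:2]2=[CH:9][CH2:3][S:8](=O)(=O)[CH2:1]2)cc1>>CC(=O)c1ccc([C:2]([CH:9]=[CH2:3])=[CH2:1])cc1.O=[S:8]=O`

`O=[S:8]1(=O)[CH2:3][CH:9]=[CH:2][CH2:1]1>>O=[S:8]=O.[CH2:3]=[CH:9][CH:2]=[CH2:1]`

One class holds both reactions shown: taken from left to right as drawn, either one is a cheletropic loss of sulfur dioxide from a 3-sulfolene to a diene.

In both reactions the same five atoms, C1, C2, C3, C9 and S8, carry every change of bonding. Each left-hand side is one molecule, a five-membered ring of four carbon atoms and one sulfur atom, and that sulfur atom bears two oxygen atoms. In the ring, S8 is bonded to C1 and to C3, and a double bond joins C2 and C9. Each right-hand side is two separate molecules: sulfur dioxide, which holds S8 with its two oxygen atoms, and an open diene with the carbon chain C3, C9, C2, C1. C3-S8 and C1-S8 break. C3-C9 rises to a double bond, C2-C1 rises to a double bond, and C9-C2 drops to a single bond. No bond forms between atoms that are apart on the left-hand side.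

The one group that is changed stands on C2: the 4-acetylphenyl member carries a 4-acetylphenyl group there, and the hydrogen member carries a hydrogen atom. On the left-hand side this group sits directly on a ring carbon whose bonds change, the partner of C9 in the double bond. On the right-hand side it sits on that same atom, now an inner carbon of the diene and doubly bonded to C1. The acetyl group of the 4-acetylphenyl member lies further off, at the far end of the benzene ring from C2.

Either member's reaction energy is a difference between the separate, relaxed molecules of the two sides: right-hand side less left-hand side; the same structures, those optimised at B3LYP-D3(BJ)/def2-SVP, are used at both levels; lower means more negative or less positive, and a lower member is named only where the two differ by more than 1.0 kcal/mol; gas phase and electronic energy are common to the four reaction energies.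

Taken at B3LYP/def2-SVP, the reaction energy is 3.1 kcal/mol in the 4-acetylphenyl member's case and -0.5 kcal/mol in the hydrogen member's: the hydrogen member is lower in reaction energy by 3.6 kcal/mol.

The 4-acetylphenyl member has a reaction energy of 9.2 kcal/mol at B3LYP-D3(BJ)/def2-SVP, the hydrogen member one of 6.0 kcal/mol; the two differ by 3.2 kcal/mol, with the hydrogen member the lower.

On paper, the hydrogen member's reaction forwards and the 4-acetylphenyl member's backwards add up to an exchange, whose energy is the hydrogen member's reaction energy less the 4-acetylphenyl member's.

On going from B3LYP/def2-SVP to B3LYP-D3(BJ)/def2-SVP the reaction energy of the 4-acetylphenyl member shifts by +6.1 kcal/mol, the one of the hydrogen member by +6.5 kcal/mol; the difference between the two changes by 0.4 kcal/mol, from -3.6 kcal/mol to -3.2 kcal/mol.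

The count for this class covers 438 pairs built from 294 reactions: this change of level shifts a reaction energy by 7.8 kcal/mol and the difference within a pair by 0.4 kcal/mol, median sizes; in eight pairs out of ten the difference changes by at most 1.1 kcal/mol; a lower member is named at B3LYP/def2-SVP in 334 pairs; at B3LYP-D3(BJ)/def2-SVP that member stays lower in 312, gives way in none, and the call is too close in 22; this pair was itself counted for the class.

On a further pair from this class, carry the difference at B3LYP/def2-SVP over unchanged; eight times out of ten the difference at B3LYP-D3(BJ)/def2-SVP lies within 1.1 kcal/mol of that; in 312 of the 334 ranked pairs the lower member stays the same; one reaction energy alone shifts by 7.8 kcal/mol in the median, at least double the 0.4 kcal/mol of a difference; what is measured is the change of level, not the error of either level.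

Carried over unchanged, this pair's difference would be off by 0.4 kcal/mol, within the 1.1 kcal/mol allowed; and the hydrogen member keeps the lower reaction energy from B3LYP/def2-SVP to B3LYP-D3(BJ)/def2-SVP.

How often such an estimate holds was counted on some computed cases of the class; for further cases it may hold less often.

The reaction energies are better taken from ωB97M-V/def2-TZVP, which on the same geometries gives +18.3 kcal/mol for the 4-acetylphenyl member and +16.6 kcal/mol for the hydrogen member.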